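How high is the barrier of this step, and which of its numbers should I quote?

Take the left side of `C[C@]1(S(C)(=O)=O)C[C@H:6]2[CH:3]=[N:9][C@:8]1(C)[N:2]=[N:1]2>>C[C@]1(S(C)(=O)=O)C[CH:6]=[CH:3][N:9]=[C:8]1C.[N:1]#[N:2]`: C8 carries a methyl group and is bonded to N2 and N9, and the quaternary ring carbon next to it carries a second methyl group and a methylsulfonyl group. C6 carries one hydrogen and is bonded to N1, to C3 and to a ring methylene group. Going to the right, C8-N2 and N1-C6 break and the two nitrogens leave as dinitrogen. In the ring that stays, C6-C3 rises to a double bond, C8-N9 rises to a double bond, and C3-N9 drops to a single bond.

The step drawn here, read from left to right, is a retro-Diels-Alder loss of dinitrogen from the bicyclic adduct of an azine and an alkene.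

From the structures alone, what would one expect? The forecaster reasoned that a weak double bond between two nitrogens becoming a triple bond should make the reaction strongly downhill. It expected a conjugated system in the ring to add to that drive. It also expected the imine bridge to prepare part of the forming diene and to ease the barrier.

For the energies, the level is ωB97M-V/def2-TZVP//B3LYP-D3(BJ)/def2-SVP in the gas phase and the energies are given in electronic energy, unless something else is named; a barrier is counted from the reactant at its lowest located minimum. The step faces a barrier in electronic energy above the reactant at its lowest located minimum at ωB97M-V/def2-TZVP//B3LYP-D3(BJ)/def2-SVP in the gas phase that comes to 8.4 kcal/mol. The blind forecast of 24.0 kcal/mol for the barrier in electronic energy above the reactant at its lowest located minimum at ωB97M-V/def2-TZVP//B3LYP-D3(BJ)/def2-SVP in the gas phase lies 15.6 kcal/mol over the calculated value.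

That is one number for one saddle point, and the kind of energy can be changed. With zero-point energy included, the step shows a barrier in electronic energy with zero-point energy above the reactant at its lowest located minimum at ωB97M-V/def2-TZVP//B3LYP-D3(BJ)/def2-SVP in the gas phase that comes to 6.7 kcal/mol. Enthalpy comes next, with a barrier in enthalpy above the reactant at its lowest located minimum at ωB97M-V/def2-TZVP//B3LYP-D3(BJ)/def2-SVP in the gas phase that comes to 7.0 kcal/mol. Free energy in its plain form brings a barrier in free energy (harmonic, 1 atm) above the reactant at its lowest located minimum at ωB97M-V/def2-TZVP//B3LYP-D3(BJ)/def2-SVP in the gas phase that comes to 6.5 kcal/mol.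

The treatment of low modes after Grimme gives each vibration an entropy between that of a harmonic oscillator and that of a free rotor, closer to the rotor the softer the vibration, while zero-point energy and enthalpy stay harmonic. With the low modes treated that way, the step shows a barrier in free energy (low modes after Grimme, 1 atm) above the reactant at its lowest located minimum at ωB97M-V/def2-TZVP//B3LYP-D3(BJ)/def2-SVP in the gas phase that comes to 6.5 kcal/mol.

The standard state can be changed too. The harmonic treatment then brings a barrier in free energy (harmonic, 1 M) above the reactant at its lowest located minimum at ωB97M-V/def2-TZVP//B3LYP-D3(BJ)/def2-SVP in the gas phase that comes to 6.5 kcal/mol. With the low-mode treatment, that standard state brings a barrier in free energy (low modes after Grimme, 1 M) above the reactant at its lowest located minimum at ωB97M-V/def2-TZVP//B3LYP-D3(BJ)/def2-SVP in the gas phase that comes to 6.5 kcal/mol.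

What about the zero of the count? A second starting point is the end of the path itself, which gives a barrier in electronic energy above the minimum at the reactant end of the path at ωB97M-V/def2-TZVP//B3LYP-D3(BJ)/def2-SVP in the gas phase that comes to 8.4 kcal/mol.

Where does the step lead? The path ends with a -40.0 kcal/mol reaction energy in electronic energy between the minima at the two ends of the path at ωB97M-V/def2-TZVP//B3LYP-D3(BJ)/def2-SVP in the gas phase. The calculation also has a -38.7 kcal/mol reaction energy in electronic energy between the minima at the two ends of the path at B3LYP-D3(BJ)/def2-SVP in the gas phase. The step has a -37.8 kcal/mol reaction energy in electronic energy between the separate, relaxed molecules of the two sides at ωB97M-V/def2-TZVP//B3LYP-D3(BJ)/def2-SVP in the gas phase. The blind forecast of -46.0 kcal/mol for the reaction energy in electronic energy between the separate, relaxed molecules of the two sides at ωB97M-V/def2-TZVP//B3LYP-D3(BJ)/def2-SVP in the gas phase lies 8.2 kcal/mol under the calculated value.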